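I open with the frontier orbitals of the two molecules: partner A is `[CH2:7]=[N+:8]1CCC(=O)[N-:3]1`, which bears N3, C7 and N8, and partner B is `C/[N:2]=[CH:4]/CC(F)(F)F`, which bears N2 and C4. Partner A has the HOMO of partner A at -6.2 eV at B3LYP-D3(BJ)/def2-SVP and the LUMO of partner A at -1.7 eV at B3LYP-D3(BJ)/def2-SVP. Partner B has the HOMO of partner B at -7.2 eV at B3LYP-D3(BJ)/def2-SVP and the LUMO of partner B at -0.6 eV at B3LYP-D3(BJ)/def2-SVP.

Drawn out with its atoms labelled, the step is `O=C1CC[N+:8](=[CH2:7])[N-:3]1.C/[N:2]=[CH:4]/CC(F)(F)F>>C[N:2]1[N:3]2C(=O)CC[N:8]2[CH2:7][C@H:4]1CC(F)(F)F`. The step drawn here, read from left to right, is a 1,3-dipolar cycloaddition of an azomethine imine to an imine. This way round is one of two ways in which these two partners could add; calculation alone does not settle which way such partners take in an experiment.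

Now the structures. Partner A is a five-membered ring with a carbonyl group. The carbonyl carbon is bonded to N3, which carries the formal negative charge. N8 carries the formal positive charge and is double-bonded to the methylene end, C7. In partner B, N2 bears a methyl group and C4 bears a trifluoroethyl group. Two bonds form: C7-C4 and N3-N2. C7-N8 drops to a single bond, and so does C4-N2. The product has two five-membered rings that share a nitrogen-nitrogen bond.

That leaves several open questions. Do C7-C4 and N3-N2 form in step, or does one get there first? Where on the path does the saddle point lie? Which partner gives electrons? How high is the climb?

By bond order is meant the Wiberg bond order in the IAO basis, by charge the IAO charge, at B3LYP-D3(BJ)/def2-SVP. The optimised saddle structure has C7-C4 at 1.90 Å and N3-N2 at 2.40 Å at the transition state. The finished ring has a C7-C4 distance of 1.54 Å at the product end of the path and an N3-N2 distance of 1.41 Å. As for the sequence, along the path C7-C4 changes before N3-N2. How far has each bond come? C7-C4 has covered 55% of the way to its product bond order at the transition state, and N3-N2 has covered 27% of the way to its product bond order. Looking at the whole path, the path has a single stage, and the saddle point is central.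

Do the orbitals pick a direction for the electrons? The gap from the HOMO of partner A to the LUMO of partner B at B3LYP-D3(BJ)/def2-SVP, 5.7 eV, and the gap from the HOMO of partner B to the LUMO of partner A at B3LYP-D3(BJ)/def2-SVP, 5.5 eV, are about the same. The charges on the two molecules speak more directly: partner A has given up 0.10 e of charge at the transition state, and partner B has taken up 0.10 e of charge at the transition state.

Next come the energies. The setting, unless another is named: enthalpy, ωB97M-V/def2-TZVP//B3LYP-D3(BJ)/def2-SVP, the gas phase, with a barrier measured from the complex of the two partners. What does it cost to bend each partner into its shape at the saddle point? The electronic distortion energy of partner A at B3LYP-D3(BJ)/def2-SVP in the gas phase, 16.3 kcal/mol, is smaller than that of partner B, 18.5 kcal/mol. Against that price stands an electronic interaction energy of -17.9 kcal/mol between the two distorted partners at the transition state at B3LYP-D3(BJ)/def2-SVP in the gas phase.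

How high is the step itself? The calculation puts it at a barrier of 32.4 kcal/mol in enthalpy above the complex of the two partners at ωB97M-V/def2-TZVP//B3LYP-D3(BJ)/def2-SVP in the gas phase. Where does the step end? The path closes with a reaction energy of 1.6 kcal/mol in enthalpy between the minima at the two ends of the path at ωB97M-V/def2-TZVP//B3LYP-D3(BJ)/def2-SVP in the gas phase. The path computed for this step runs through the endo saddle point.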